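`C[C:4](=[O:1])[O:6][C@H:3](C#N)[CH3:9]>>C[C:4]([OH:1])=[O:6].N#C[CH:3]=[CH2:9]`

`CN(C)C(=O)[C@H:3]([O:6][C:4](C)=[O:1])[CH3:9]>>C[C:4]([OH:1])=[O:6].CN(C)C(=O)[CH:3]=[CH2:9]`

Read from left to right, both reactions drawn here are of one class: each is an ester pyrolysis (syn elimination of an acid from a carboxylic or carbonic ester).

Both reactions start from the same kind of molecule, an acetate ester of a secondary alcohol. In each, the acetyl carbon C4 carries the carbonyl oxygen O1 and the ester oxygen O6, and O6 is tied to C3, a carbon that also carries one hydrogen and a methyl group, C9. The bond changes are identical in the 1-cyanoethyl member and the 1-(dimethylcarbamoyl)ethyl member. H9, one of the methyl hydrogens on C9, ends up on O1: H9-O1 forms and H9-C9 breaks. In the same step C3-O6 breaks. C9-C3 rises to a double bond, O6-C4 rises to a double bond, and C4-O1 drops to a single bond. At the transition state the reacting atoms O1, C4, O6, C3, C9 and H9 form a ring of six atoms. The one change between the two molecules sits directly on C3, a reacting atom and one end of the C3-O6 bond that breaks. There the 1-cyanoethyl member has a cyano group, and the 1-(dimethylcarbamoyl)ethyl member has a dimethylamide group, joined through its carbonyl carbon. Both reactions give acetic acid. The alkene product is acrylonitrile from the 1-cyanoethyl member and the dimethylamide of acrylic acid from the 1-(dimethylcarbamoyl)ethyl member.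

Electronic energy and the gas phase apply to every barrier here; no structure is optimised anew for either level: the geometries are those of B3LYP-D3(BJ)/def2-SVP; a barrier means, for both members, the height above the reactant at its lowest located minimum; gaps of 1.0 kcal/mol or less are left uncalled.

The 1-cyanoethyl member comes to a barrier of 47.2 kcal/mol at B3LYP-D3(BJ)/def2-SVP, the 1-(dimethylcarbamoyl)ethyl member to one of 45.7 kcal/mol; the 1-(dimethylcarbamoyl)ethyl member's is the lower by 1.5 kcal/mol.

The barriers at B3LYP-D3(BJ)/def2-TZVP are 47.0 kcal/mol for the 1-cyanoethyl member and 45.8 kcal/mol for the 1-(dimethylcarbamoyl)ethyl member; the 1-(dimethylcarbamoyl)ethyl member's is the lower by 1.2 kcal/mol.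

The change from B3LYP-D3(BJ)/def2-SVP to B3LYP-D3(BJ)/def2-TZVP moves the 1-cyanoethyl member's barrier by -0.2 kcal/mol and the 1-(dimethylcarbamoyl)ethyl member's by +0.1 kcal/mol; taken as the 1-(dimethylcarbamoyl)ethyl member's barrier less the 1-cyanoethyl member's, the gap is -1.5 kcal/mol at B3LYP-D3(BJ)/def2-SVP and -1.2 kcal/mol at B3LYP-D3(BJ)/def2-TZVP, a move of 0.3 kcal/mol.

Across 195 counted pairs of 212 reactions in this class, the same change of level moves a barrier by 1.0 kcal/mol in the median and a pair's gap by 0.5 kcal/mol, sizes without sign; eight of ten gaps move by 1.2 kcal/mol or less; of the 139 pairs with a called gap at B3LYP-D3(BJ)/def2-SVP the order is the same at B3LYP-D3(BJ)/def2-TZVP for 126, the other way round for none and too close to call for 13; this pair is one of those counted.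

As for a further pair of this class, the gap at B3LYP-D3(BJ)/def2-SVP stands for the gap at B3LYP-D3(BJ)/def2-TZVP, give or take 1.2 kcal/mol in eight cases of ten; a barrier by itself moves by 1.0 kcal/mol in the median, at least twice as far as a gap (0.5 kcal/mol); how true either level is lies outside these numbers.

Worked on this pair: a move of 0.3 kcal/mol, within the allowance of 1.2 kcal/mol; the pair's order holds: the 1-(dimethylcarbamoyl)ethyl member has the lower barrier at B3LYP-D3(BJ)/def2-SVP and at B3LYP-D3(BJ)/def2-TZVP.

How often such an estimate holds was counted on some computed cases of the class; for further cases it may hold less often.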